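I begin at the reactant end, with every bond still as drawn: `CC(=O)[CH:8]=[N+:6]=[N-:2].C/[CH:5]=[CH:7]/C1OCCO1>>CC(=O)[C@@H:8]1[N:6]=[N:2][C@@H:7](C2OCCO2)[C@@H:5]1C`.

As drawn, from left to right, this step is a 1,3-dipolar cycloaddition of a diazo compound to an alkene.

I read the left partner atom by atom. C8 carries a hydrogen and an acetyl group, and it is double-bonded to N6. N6 carries the formal plus charge. N6 is double-bonded to N2, the terminal nitrogen, and N2 carries the formal minus charge. Good. The right partner is simpler. C5 carries a methyl group. C7 carries a ring with two oxygens. C5 and C7 are joined by a double bond, drawn trans.

Now the right side of the arrow. The drawn product has a ring of five atoms. Its members are C8, N6, N2, C7 and C5. N6 and N2 stand joined by a double bond there, and neither carries a formal charge. I list what must change. C8-C5 forms. N2-C7 forms. Those are the two new bonds. C5-C7 drops to a single bond. C8-N6 drops to a single bond. The acetyl group stays on C8, and the ring with two oxygens stays on C7. I settle that and move on.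

The drawing stops at connectivity. Heights and bond orders come from the calculation. The level is B3LYP-D3(BJ)/def2-SVP in the gas phase, the energies are given in electronic energy and a barrier is counted from the complex of the two partners, unless something else is named. Bond orders are Wiberg bond orders in the IAO basis.

Where does the transition state lie? The transition state lies at 41% of the stretch of the path in which the bonds change.

I go to that place and look at C8, C5, N2 and C7. 41% into the stretch of the path in which the bonds change, the electronic energy at B3LYP-D3(BJ)/def2-SVP in the gas phase stands at 21.8 kcal/mol above the complex of the two partners; C8-C5 is 2.22 Å long (bond order 0.36), N2-C7 is 2.20 Å long (0.34).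

How high is the climb to this saddle? The calculation gives a barrier of 21.8 kcal/mol above the complex of the two partners, in electronic energy at B3LYP-D3(BJ)/def2-SVP in the gas phase. Beside it stands a barrier of 23.7 kcal/mol above the complex of the two partners, in electronic energy at ωB97M-V/def2-TZVP//B3LYP-D3(BJ)/def2-SVP in the gas phase.

I note the shape there. The transition state is s-trans: the oxygen of the carbonyl group on C8 stands on the side of its bond to C8 away from the double bond C8-N6.

Is this transition state early or late? Early or late is judged here by the bond orders: on average the two forming bonds have come 36% of their way at the transition state (early under 40%, late over 60%), which makes it early; the place on the way, in per cent of the stretch, is a second measure.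

I commit to that. The path has a single stage.

Then I take C8-C5 and N2-C7 again, on the other side of the saddle. 75% into the stretch of the path in which the bonds change, the electronic energy at B3LYP-D3(BJ)/def2-SVP in the gas phase stands at 6.3 kcal/mol above the complex of the two partners; C8-C5 is 1.82 Å long (bond order 0.81), N2-C7 is 1.89 Å long (0.73).

At 75% of that stretch the path is not yet at its end: the energy there lies 25.9 kcal/mol above the minimum at the product end of the path. The step has a reaction energy that comes to -19.6 kcal/mol between the minima at the two ends of the path, in electronic energy at B3LYP-D3(BJ)/def2-SVP in the gas phase. On the same geometries the more reliable ωB97M-V/def2-TZVP gives this step a reaction energy of -27.7 kcal/mol.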